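A: The bonds to make and break can be read from this reaction: `CO[C:5]([O:9][C@@H:3](c1ccncc1)[CH:1]=[CH2:8])=[CH2:6]>>CO[C:5](=[O:9])[CH2:6][CH2:8]/[CH:1]=[CH:3]/c1ccncc1`. C6-C8 forms and O9-C3 breaks.

B: Those are the two drawn as made and lost. What happens to the bonds between them?

A: C5-O9 rises to a double bond and C3-C1 rises to a double bond. C6-C5 drops to a single bond and C1-C8 drops to a single bond. C3 carries the pyridine ring throughout, and C5 keeps its methoxy group. In the product, C5 is the carbon of an ester, and a chain runs from C5 through C6, C8 and C1 to C3.

B: What kind of step is that?

A: As drawn, from left to right, this step is a Claisen-type [3,3]-sigmatropic rearrangement of an allyl vinyl or allyl aryl ether, sulfide or amine.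

B: The reacting atoms run C6, C5, O9, C3, C1, C8 and back to C6. What do they look like at the saddle point?

A: In the calculation they form a ring of six atoms, a chair.

B: How high does that saddle point lie, from where is its height counted, and what becomes of the number at another level?

A: We need a convention for that. Unless the sentence names something else, read every energy as electronic energy at ωB97M-V/def2-TZVP on geometries from B3LYP-D3(BJ)/def2-SVP in the gas phase and every barrier as measured from the reactant at its lowest located minimum. The step then has a barrier of 23.0 kcal/mol in electronic energy above the reactant at its lowest located minimum at ωB97M-V/def2-TZVP//B3LYP-D3(BJ)/def2-SVP in the gas phase.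

B: The path also begins at a minimum of its own, at the reactant end. What does a count from there come to?

A: The calculation has a barrier of 19.9 kcal/mol in electronic energy above the minimum at the reactant end of the path at ωB97M-V/def2-TZVP//B3LYP-D3(BJ)/def2-SVP in the gas phase.

B: Now keep the geometries and change the level. What does each one give?

A: The barrier in electronic energy above the reactant at its lowest located minimum in the gas phase, always with the saddle point and the minima on both sides as optimised at B3LYP-D3(BJ)/def2-SVP, comes to 17.8 kcal/mol at B3LYP-D3(BJ)/def2-SVP, 15.8 kcal/mol at B3LYP-D3(BJ)/def2-TZVP, 18.9 kcal/mol at PBE0-D3(BJ)/def2-TZVP, 21.9 kcal/mol at ωB97X-D/6-311+G(d,p) and 23.0 kcal/mol at ωB97M-V/def2-TZVP.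

B: And set against the level of the geometries themselves?

A: Take them in turn: from B3LYP-D3(BJ)/def2-SVP to B3LYP-D3(BJ)/def2-TZVP//B3LYP-D3(BJ)/def2-SVP the barrier, counted from the reactant at its lowest located minimum, falls by 2.0 kcal/mol; both barriers are in electronic energy in the gas phase. Next, from B3LYP-D3(BJ)/def2-SVP to PBE0-D3(BJ)/def2-TZVP//B3LYP-D3(BJ)/def2-SVP the barrier, counted from the reactant at its lowest located minimum, rises by 1.1 kcal/mol; both barriers are in electronic energy in the gas phase. Then, from B3LYP-D3(BJ)/def2-SVP to ωB97X-D/6-311+G(d,p)//B3LYP-D3(BJ)/def2-SVP the barrier, counted from the reactant at its lowest located minimum, rises by 4.1 kcal/mol; both barriers are in electronic energy in the gas phase.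

B: Where does the step lead?

A: The path has a -42.2 kcal/mol reaction energy in electronic energy between the minima at the two ends of the path at B3LYP-D3(BJ)/def2-SVP in the gas phase. It also has a -40.9 kcal/mol reaction energy in electronic energy between the minima at the two ends of the path at ωB97M-V/def2-TZVP//B3LYP-D3(BJ)/def2-SVP in the gas phase.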